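Looking at `CC/[N:5]=[N+:8](\C)[N-:4]C(C)=O.Cl[C:6]#[CH:2]>>CC[N:5]1[N:8](C)[N:4](C(C)=O)[CH:2]=[C:6]1Cl`, the forecaster thought of the anionic N4 as the nucleophilic end of the dipole. The step drawn here, read from left to right, is a 1,3-dipolar cycloaddition of an azimine to an alkyne. Partner A is `CC/[N:5]=[N+:8](\C)[N-:4]C(C)=O`, which bears N4, N5 and N8, and partner B is `[CH:2]#[C:6]Cl`, which bears C2 and C6.

Reading the drawing: N4 carries the acetyl group and the formal negative charge, N5 carries the ethyl group, and N8 carries the methyl group and the formal positive charge. C6 carries the chlorine and C2 the hydrogen. Two bonds form, N5-C6 and N4-C2, and the product is a five-membered ring of N5, N8, N4, C2 and C6.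

The forecaster reasoned that chlorine would polarise the alkyne and leave C6 as the electron-poor end. It argued that N4 should naturally attack C6. The drawn bonds pair N4 with C2 and N5 with C6. The forecaster judged that pairing mismatched, and it reasoned that this should raise the barrier somewhat. It also thought the dipole reactive and the alkyne activated, and it expected these two features to temper that rise.

For the geometry, the forecaster expected N4-C2 to be the more advanced bond, since N4 should be the better nucleophile and C2 should be easy to reach. It expected N5-C6 to trail, since that bond should join the weaker nucleophile to the chlorine-bearing carbon. It concluded that the transition state should be early, with both new bonds still stretched and the alkyne only slightly bent. It also expected the strong energy release of ring closure to push the same way.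

Now the computed structure. The optimised saddle point has N5-C6 measuring 2.19 Å at the transition state; the forecast of 2.50 Å for N5-C6 was 0.31 Å too long. On the other new bond, the calculation has N4-C2 measuring 2.21 Å. The forecast of 2.10 Å for N4-C2 was 0.11 Å too short, which counts as a hit. For scale, the product end of the path has N5-C6 measuring 1.41 Å at the product end of the path and N4-C2 measuring 1.42 Å.

For the bond orders that come next, charges are IAO charges and bond orders are Wiberg bond orders in the IAO basis, at B3LYP-D3(BJ)/def2-SVP. The saddle point carries N5-C6 with a bond order of 0.30 at the transition state and N4-C2 with a bond order of 0.28. Along the nitrogen chain it has N5-N8 with a bond order of 1.38 and N8-N4 with a bond order of 1.26, and between the alkyne carbons it has C6-C2 with a bond order of 2.47. N5-C6 stands at 28% of its change in bond order, and N4-C2 stands at 26% of its change in bond order. On average the two forming bonds stand at 27% of their change in bond order; the blind forecast that the transition state would be early holds: the transition state is early. The calculation adds a synchronicity of 0.97 at the transition state, and N5-C6 and N4-C2 are about equally far along at the transition state. The forecast that N4-C2 would be the more advanced bond does not hold. Along the path the bonds change in one stage.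

For charge, partner A has given up 0.07 e of charge at the transition state, and partner B has taken up 0.07 e of charge at the transition state. On the frontier orbitals, the gap from the HOMO of partner A to the LUMO of partner B at B3LYP-D3(BJ)/def2-SVP, 7.0 eV, is larger than the gap from the HOMO of partner B to the LUMO of partner A at B3LYP-D3(BJ)/def2-SVP, 5.8 eV.

Energies next, with the convention stated once: the level is ωB97M-V/def2-TZVP//B3LYP-D3(BJ)/def2-SVP in the gas phase and the energies are given in electronic energy, unless something else is named; a barrier is counted from the complex of the two partners. Getting the partners into shape has its price: the electronic distortion energy of partner B at B3LYP-D3(BJ)/def2-SVP in the gas phase, 11.9 kcal/mol, is larger than that of partner A, 7.9 kcal/mol. Opposite that cost stands an electronic interaction energy of -14.1 kcal/mol between the two distorted partners at the transition state at B3LYP-D3(BJ)/def2-SVP in the gas phase. End to end, the step comes to a -65.2 kcal/mol reaction energy in electronic energy between the minima at the two ends of the path at ωB97M-V/def2-TZVP//B3LYP-D3(BJ)/def2-SVP in the gas phase.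

Last, the climb: with the saddle point and the minima on both sides kept as optimised at B3LYP-D3(BJ)/def2-SVP, the barrier in electronic energy above the complex of the two partners in the gas phase comes to 11.1 kcal/mol at B3LYP-D3(BJ)/def2-SVP, 13.9 kcal/mol at B3LYP-D3(BJ)/def2-TZVP, 13.9 kcal/mol at M06-2X/6-311+G(d,p), 12.5 kcal/mol at M06-2X/6-31G(d) and 14.7 kcal/mol at ωB97M-V/def2-TZVP. The blind forecast of 15.0 kcal/mol for the barrier in electronic energy above the complex of the two partners at ωB97M-V/def2-TZVP//B3LYP-D3(BJ)/def2-SVP in the gas phase was 0.3 kcal/mol too high, which counts as a hit.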